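The bonds to be made and broken in `c1coc([N+:1]([CH-:4][CH:3]=[CH2:6])=[CH2:8])c1>>c1coc([N:1]2[CH:4]=[CH:3][CH2:6][CH2:8]2)c1` are these: C8-C6 forms, N1-C8 and C3-C6 each drop to a single bond, and C4-C3 rises to a double bond. The step drawn here, read from left to right, is a 1,5-electrocyclisation of a C-vinyl azomethine ylide. The reactant, `c1coc([N+:1]([CH-:4][CH:3]=[CH2:6])=[CH2:8])c1`, carries two formal charges and is neutral overall: N1 bears the positive charge and C4 the negative one. Three groups stand on N1: a furyl ring, attached through the ring carbon next to the ring oxygen; the methylene end C8, joined by the drawn double bond; and C4, joined by a single bond. C4 bears one hydrogen and the vinyl group, in which C3 bears one hydrogen and the terminal carbon C6 bears two. C8 also bears two hydrogens. The chain of labelled atoms runs C8, N1, C4, C3, C6, so its two ends are methylene carbons, and C8-C6 joins them. The furan ring is the sole group at the reacting atoms outside that chain. This ring has five atoms, and none of its bonds appears among those that change. The product, `c1coc([N:1]2[CH:4]=[CH:3][CH2:6][CH2:8]2)c1`, carries no formal charge. What is new in it is a five-membered ring of one nitrogen and four carbons. C4 and C3 now share the ring's double bond and bear one hydrogen each, C6 and C8 are ring methylene groups, and N1 is a neutral nitrogen bearing the furan ring. Electronic energies in the gas phase, barriers from the reactant at its lowest located minimum; both levels on geometries from B3LYP-D3(BJ)/def2-SVP. This step's barrier reads 8.2 kcal/mol at B3LYP/def2-SVP and 7.3 kcal/mol at B3LYP-D3(BJ)/def2-SVP, a move by -0.9 kcal/mol. In its class, 93 steps computed alike, the same change comes to -0.5 kcal/mol in the median and to between -1.0 kcal/mol and +0.1 kcal/mol in eight of ten: this step lies inside that span. A small median move, -0.5 kcal/mol: what counts on a next step of this class computed alike is the allowance, 0.6 kcal/mol around the barrier at B3LYP/def2-SVP with the median added: it held in eight of ten or more of these steps. On this step itself 8.2 kcal/mol with the median added gives 7.7 kcal/mol, 0.4 kcal/mol from the 7.3 kcal/mol at B3LYP-D3(BJ)/def2-SVP: within that allowance; without the median added the miss is 0.9 kcal/mol; this step is itself among the 93 steps counted.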